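`C/[CH:1]=[N:2]\[C:4](C)=[CH:3]/N`

C1 carries a methyl group and one hydrogen, and it is double-bonded to N2. N2 has no substituent and links on to C4, which carries the second methyl group. C4 is double-bonded to C3, and C3 carries the amino group and one hydrogen. The ends of the chain are C1 and C3.

Reaction as drawn: `C/[CH:1]=[N:2]\[C:4](C)=[CH:3]/N>>C[CH:1]1[N:2]=[C:4](C)[CH:3]1N`.

Reading the two sides against each other: C3-C1 forms, and the open chain becomes a four-membered ring made of C1, N2, C4 and C3. C4-N2 rises to a double bond. C1-N2 drops to a single bond. C4-C3 drops to a single bond. One bond forms and none breaks. The substituents stay put: methyl on C1, methyl on C4, amino on C3. Neither side has a formal charge.

The forecaster pictured a four-electron ring closure joining the two chain ends. The forecaster reasoned that twisting those ends out of conjugation would be the main cost. It thought that making the ring and pyramidalising two planar carbons would add a second cost. It argued that the amino group on C3 should ease the closure a little. The forecaster judged that the costs should outweigh this help in the barrier. It expected the closure to be uphill. The forecaster inferred that the transition state should be late, with the ring nearly closed. The forecaster expected a single stage since only one bond would form and no intermediate could appear.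

Now the path. For everything along it, barriers are counted from the minimum at the reactant end of the path; unless something else is named they are given in electronic energy, in the gas phase, at B3LYP-D3(BJ)/def2-SVP. Also, by bond order is meant the Wiberg bond order in the IAO basis, by charge the IAO charge.

The pair to watch is C3 and C1: at 5% of the stretch of the path in which the bonds change the electronic energy at B3LYP-D3(BJ)/def2-SVP in the gas phase is 31.3 kcal/mol above the minimum at the reactant end of the path, with C3-C1 at 2.60 Å (bond order 0.11).

Where does the transition state lie? The transition state lies at 51% of the stretch of the path in which the bonds change. The calculation gives a barrier in electronic energy above the minimum at the reactant end of the path at B3LYP-D3(BJ)/def2-SVP in the gas phase that comes to 54.8 kcal/mol. Next to it comes a barrier in electronic energy above the minimum at the reactant end of the path at ωB97M-V/def2-TZVP//B3LYP-D3(BJ)/def2-SVP in the gas phase that comes to 54.7 kcal/mol.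

The blind forecast of 38.0 kcal/mol for the barrier in electronic energy above the minimum at the reactant end of the path at B3LYP-D3(BJ)/def2-SVP in the gas phase was 16.8 kcal/mol too low. On position, the blind forecast that the transition state would be late does not hold: judged by how far the bond changes have come, the transition state is central. And for the shape of the path, the forecast that the path would run in one stage holds: the path has a single stage.

Back to C3-C1 once more: at 98% of the stretch of the path in which the bonds change the electronic energy at B3LYP-D3(BJ)/def2-SVP in the gas phase is 26.9 kcal/mol above the minimum at the reactant end of the path, with C3-C1 at 1.75 Å (bond order 0.90).

The point at 98% of that stretch is not the path's end: its energy stands 17.3 kcal/mol above the minimum at the product end of the path. The closure comes with a reaction energy of 9.6 kcal/mol in electronic energy between the minima at the two ends of the path at B3LYP-D3(BJ)/def2-SVP in the gas phase.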